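What is each molecule in this step, `O=[C:9]1[CH2:2][C@@:3](c2ccccc2Cl)(C(F)(F)F)[O:7]1>>O=[C:9]=[CH2:2].FC(F)(F)[C:3](c1ccccc1Cl)=[O:7]`, and which bonds change?

Start with the bonds that have to be broken: two of them, C2-C3 and O7-C9, and the new bonding on the product side lies between atoms that are already neighbours on the left. The step drawn here, read from left to right, is a [2+2] cycloreversion of a beta-lactone to a ketene and a carbonyl compound.

The left side is a single molecule, and its ring has four atoms, running C9, C2, C3, O7 and back to C9. C9 is the carbonyl carbon of the lactone: it carries a doubly bonded oxygen outside the ring. O7 is the ring oxygen, the link between C3 and C9. C2 is a methylene carbon with two hydrogens. C3 bears two substituents outside the ring, a trifluoromethyl group and a phenyl ring with a chlorine ortho to the point of attachment. With C2 and O7 added, that makes four different neighbours on C3, and its configuration is drawn.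

The right side is two separate molecules. One is the ketene `[CH2:2]=[C:9]=O`, built from C2, C9 and the outer oxygen. Here C2-C9 rises to a double bond, and C9 stands between two double bonds, one to C2 and one to that oxygen. The other is the ketone `[O:7]=[C:3](c1ccccc1Cl)C(F)(F)F`, built around C3 and O7. Here C3-O7 rises to a double bond, and C3 has three neighbours: O7, the trifluoromethyl group and the chlorinated phenyl ring.

Both levels are run on one set of geometries, from B3LYP-D3(BJ)/def2-SVP; the comparison is of electronic energies in the gas phase; by reaction energy is meant the difference between the separate, relaxed molecules of the two sides. This step's reaction energy reads 36.7 kcal/mol at B3LYP-D3(BJ)/def2-SVP and 36.8 kcal/mol at ωB97M-V/def2-TZVP: the reaction energy shifts by +0.1 kcal/mol. Over 167 counted steps of this class, the shift has a median of +1.3 kcal/mol, eight of ten from 0.0 kcal/mol to +1.8 kcal/mol; this step, one of those counted, lies inside that span. Given a further step of the class, the estimate of the reaction energy at ωB97M-V/def2-TZVP is the value at B3LYP-D3(BJ)/def2-SVP plus 1.3 kcal/mol, usually to within 1.3 kcal/mol, as far as that span reaches from the median; the margin tells how well the one level can stand in for the other in this class, not how accurate either is. This step by the rule: 36.7 kcal/mol plus 1.3 kcal/mol comes to 38.0 kcal/mol, where ωB97M-V/def2-TZVP gives 36.8 kcal/mol, a gap of 1.2 kcal/mol, inside the margin.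

How often such an estimate holds was counted on some computed cases of the class; for further cases it may hold less often.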